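A: The step as drawn is `c1nc(ccc1/[CH:2]=[N:8]/c1ccc(F)cc1)-c1ccc2[nH]ccc2c1.C1[C@@H]([C:10]([OH:9])=O)[N:3](CC1)/[CH:4]=[CH:6]/C>>c1cc2c(ccc(-c3ccc([C@@H:2]([C@H:6](C)/[CH:4]=[N+:3]4\CCC[C@H]4[C:10](=O)[O-:9])[NH:8]c4ccc(cc4)F)cn3)c2)[nH]1`.

B: What sits on the reacting atoms?

A: C2 carries one hydrogen and a pyridine ring, and N8 carries a fluorophenyl ring. C6 bears a methyl group. C4 is bonded to N3, a ring nitrogen. That ring has five atoms as drawn. The ring carbon next to N3 holds the acid group, with C10 as its carbon and H9 on O9.

B: And what changes in the bonds?

A: C2-C6 forms, N8-H9 forms and H9-O9 breaks. N3-C4 becomes double, while C4-C6 and N8-C2 each drop to a single bond. In the product N3 carries a formal positive charge and O9 a formal negative one. As drawn, the step is an addition of a proline enamine to an imine.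

B: How high is the saddle point, and which number deserves the name of barrier?

A: First the convention: gas-phase electronic energy is meant, counted from the separate molecules, unless noted. A neural network potential named OrbMol v2 supplied the coordinates and energies. For this step the calculation returns a barrier of 5.0 kcal/mol above the separated molecules, in electronic energy. The path was traced from one starting conformer.

B: That is bare electronic energy. What does free energy make of it?

A: Free energy brings a barrier of 22.2 kcal/mol above the separate molecules, in free energy (1 atm, 298 K, low modes treated after Grimme). The barrier counted from the separate molecules rises by 17.2 kcal/mol when free energy replaces electronic energy.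

B: What is that treatment of low modes?

A: Each vibration's entropy lies between that of a harmonic oscillator and that of a free rotor, the softer vibrations closer to the rotor, while zero-point energy and enthalpy stay harmonic.

B: And the zero? Two partners offer a choice there.

A: The second zero gives a barrier of 17.0 kcal/mol above the partners' complex, in electronic energy. From the complex of both partners the electronic barrier is 12.0 kcal/mol higher than from the isolated molecules. With free energy the same zero gives a barrier of 19.2 kcal/mol above the partners' complex, in free energy.

B: Where does the step lead?

A: The calculation returns a 0.9 kcal/mol reaction energy from start to end of the path (counted from the reactants' complex, not from the isolated molecules), in electronic energy. The potential imitates ωB97M-V with def2-TZVPD. A fit to DFT on steps of this kind lowered the energy of the saddle point by three tenths of a kcal/mol. Electronic energies contain no zero-point energy, while a hydrogen moves in this step.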